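Looking at the reactant `C[N+:9](=[CH2:4])[B-:5](F)(F)[CH2:6]/[CH:2]=[CH:7]/C`, N9 and B5 are bonded to each other, with a formal positive charge on N9 and a formal negative charge on B5. N9 bears a methyl group and is double-bonded to C4, a bare methylene end. B5 bears two fluorines and the methylene carbon C6. C6 is bonded to C2, and C2 is double-bonded to C7, with the double bond drawn trans. C7 bears a methyl group and a hydrogen. The product is `C[N:9]([CH2:4][C@@H:7](C)[CH:2]=[CH2:6])[B:5](F)F`. As drawn, from left to right, this step is a transfer of the allyl group from boron to the imine carbon within the adduct of an allylborane with an imine, over a ring of six, giving an aminoborane.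

C7-C4 forms and C6-B5 breaks in this one step. C7-C2 drops to a single bond, C2-C6 rises to a double bond, and N9-C4 drops to a single bond. What is new in the product is a stereocentre at C7, which now bears C4, its methyl group, a hydrogen and a vinyl group made up of C2 and C6. B5 now has N9 and its two fluorines as its only partners, and neither N9 nor B5 carries a formal charge.

Electronic energies in the gas phase, barriers from the reactant at its lowest located minimum; both levels on geometries from B3LYP-D3(BJ)/def2-SVP. The transition state computed for this step is a boat. 14.6 kcal/mol at B3LYP/def2-SVP, 11.5 kcal/mol at B3LYP-D3(BJ)/def2-SVP: this step's barrier moves by -3.1 kcal/mol between the two. In its class, 192 steps computed alike, the same change comes to -1.5 kcal/mol in the median and to between -2.7 kcal/mol and -0.6 kcal/mol in eight of ten: this step lies under the lower end of that span. For a next step computed alike, put the B3LYP-D3(BJ)/def2-SVP barrier at the B3LYP/def2-SVP barrier plus the class's median, allowance 1.2 kcal/mol: it held in eight of ten or more of these steps. Left as it stands, this step's 14.6 kcal/mol at B3LYP/def2-SVP lies 3.1 kcal/mol from its barrier at B3LYP-D3(BJ)/def2-SVP; the median puts the sum at 13.1 kcal/mol, a distance of 1.6 kcal/mol: outside the allowance. The 192 steps counted include this step.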